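`CO[B:7](OC)[CH2:8][C:3]#[CH:2].C1COC([CH:5]=[O:6])O1>>CO[B:7](OC)[O:6][C@@H:5](C1OCCO1)[CH:2]=[C:3]=[CH2:8]`

`CO[B:7](OC)[CH2:8][C:3]#[CH:2].CCC[CH:5]=[O:6]>>CCC[C@H:5]([CH:2]=[C:3]=[CH2:8])[O:6][B:7](OC)OC`

One class holds both reactions shown: taken from left to right as drawn, either one is a propargylboration of an aldehyde, in which the far end of the triple bond takes the carbonyl carbon over a ring of six.

One group separates the 1,3-dioxolan-2-yl member from the propyl member: the substituent on the aldehyde carbon C5. In the 1,3-dioxolan-2-yl member that substituent is a ring of five atoms, two of them oxygens, joined to C5 through the ring carbon that stands between those two oxygens. In the propyl member it is an unbranched chain of three carbons. The left-hand side of each reaction holds two molecules. One is the aldehyde, with O6 double-bonded to C5. The other is the boron compound, in which B7 carries two methoxy groups and the methylene carbon C8, and C8 is joined to C3 of the triple bond between C3 and the terminal carbon C2. The right-hand side of each reaction holds one molecule. It has two bonds that the left-hand side lacks, C2-C5 and B7-O6, and C8-B7 is gone. B7 ends up with three oxygens on it. O6-C5 drops to a single bond. C3-C8 rises to a double bond and C2-C3 is a double bond on the right, so C2, C3 and C8 form an allene. On both sides the changed group sits directly on C5, an atom whose bonds change: on the left C5 is the carbonyl carbon, and on the right it carries O6, C2 and a hydrogen.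

Neither kind of energy has structures of its own: structures and harmonic frequencies are those of B3LYP-D3(BJ)/def2-SVP; either member's reaction energy is a difference between the separate, relaxed molecules of the two sides: right-hand side less left-hand side; lower means more negative or less positive, and a lower member is named only where the two differ by more than 1.0 kcal/mol; only the kind of energy changes; level and medium stay B3LYP-D3(BJ)/def2-SVP and the gas phase; free energy is meant at 298.15 K, with each molecule as an ideal gas at 1 atm; two molecules end as one in both reactions: translation and rotation are given up for vibration, a loss of entropy that the free energy counts and the electronic energy does not. For the reaction energy in electronic energy the calculation returns -54.3 kcal/mol for the 1,3-dioxolan-2-yl member and -47.5 kcal/mol for the propyl member; the 1,3-dioxolan-2-yl member's reaction energy is the lower of the two, by 6.8 kcal/mol. The 1,3-dioxolan-2-yl member has a reaction energy of -38.5 kcal/mol in free energy, the propyl member one of -31.6 kcal/mol, so that the 1,3-dioxolan-2-yl member lies 6.9 kcal/mol lower. The difference, the propyl member's reaction energy less the 1,3-dioxolan-2-yl member's, is what a formal exchange would cost or give: the propyl member's reaction forwards together with the 1,3-dioxolan-2-yl member's backwards. The step from electronic energy to free energy changes the reaction energy of the 1,3-dioxolan-2-yl member by +15.8 kcal/mol and that of the propyl member by +15.9 kcal/mol; the difference between the two changes by 0.1 kcal/mol, from +6.8 kcal/mol to +6.9 kcal/mol. From 41 reactions of this class 37 pairs were formed and counted: the median shift of a reaction energy is 16.4 kcal/mol in size, the median change of a difference 1.0 kcal/mol; eight in ten differences change by 1.3 kcal/mol or less; a lower member can be named in electronic energy in 26 pairs: in free energy the same member is lower in 23, the other in none, and the call is too close in 3; the pairs counted for the class include this pair. For one more pair from the class, estimate the difference in free energy by the one in electronic energy; eight times out of ten the two lie within 1.3 kcal/mol; of the 26 ranked pairs the ranking survives in 23; for a single reaction energy the median shift is 16.4 kcal/mol: at least twice a difference's 1.0 kcal/mol; what is measured is the change of the kind of energy, not the error of the harmonic treatment. Held against that rule, this pair's difference changes by 0.1 kcal/mol, within the rule's 1.3 kcal/mol; the 1,3-dioxolan-2-yl member stays the lower member, in electronic energy and in free energy.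

How often such an estimate holds was counted on some computed cases of the class; for further cases it may hold less often.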